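Student: How near can somebody come to this transition state from the drawings alone?

Let us begin with what the forecaster could see. It had the two molecules, the product, the list of the bonds that change, and the level and the medium. It had no length, no energy and no bond order. To name the molecules: partner A is `[CH2:8]=[CH:5][C:1](N)=[O:6]`, which bears C1, C5, O6 and C8, and partner B is `C/[CH:2]=[CH:9]\O`, which bears C2 and C9. As drawn, three bonds form, C2-C5, C1-C8 and C9-O6. The product has a five-membered ring made of C2, C5, C1, O6 and C9. A three-membered ring made of C1, C5 and C8 shares the edge between C1 and C5 with it.

The forecaster reasoned that the hydroxyl group on C9 pushes electron density toward C2. It reasoned that the carbonyl group draws density out of the other molecule, so that the joining of C2 and C5 should lead. The forecaster pictured C9 as cation-like after that, and it expected O6 to close onto C9 with a delay and over a longer distance. The closing of the small ring was expected to come last of all. For both bonds of the five-membered ring the forecaster expected lengths as in a cycloaddition of moderate unevenness. The forecaster argued that three new bonds in one step should cost much reorganisation, and it expected a barrier above that of ordinary cycloadditions. The saddle point should, in the forecaster's view, lie about midway along the path.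

Now to the optimised structure, starting with the geometry of the six reacting atoms. Between the two carbon atoms that join the partners, the saddle point shows C2-C5 measuring 1.67 Å at the transition state. On this length, the forecast of 2.20 Å for C2-C5 is 0.53 Å longer than the calculated value. The contact of the carbonyl oxygen with partner B comes next, with C9-O6 measuring 1.92 Å. The forecast of 2.30 Å for C9-O6 is 0.38 Å longer than the calculated value. The third contact, inside partner A, appears as C1-C8 measuring 2.24 Å.

How far has each bond come? A word on the measures: charges are IAO charges and bond orders are Wiberg bond orders in the IAO basis, at B3LYP-D3(BJ)/def2-SVP. Bond by bond, C2-C5 stands at 78% of its change in bond order at the transition state, C9-O6 stands at 42% of its change in bond order and C1-C8 stands at 26% of its change in bond order. Over all of them, on average the three forming bonds stand at 49% of their change in bond order. As to where the saddle point lies on the path, the blind forecast that the transition state would be central holds: this is a central transition state.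

What remains is the height of the climb. The convention is this: energies are given in electronic energy at M06-2X/def2-TZVP//B3LYP-D3(BJ)/def2-SVP in the gas phase, unless something else is named, and a barrier is counted from the separated molecules. With the geometry's own method the calculation finds a barrier of 45.8 kcal/mol in electronic energy above the separated molecules at B3LYP-D3(BJ)/def2-SVP in the gas phase. Behind that figure stands a split between the partners: the 49.8 kcal/mol of electronic energy to distort partner A, the 29.0 kcal/mol of electronic energy to distort partner B and the electronic interaction energy of -33.0 kcal/mol between them add up to the barrier of 45.8 kcal/mol in electronic energy above the separated molecules at B3LYP-D3(BJ)/def2-SVP in the gas phase. The single-point energy on the same geometry yields a barrier of 52.2 kcal/mol in electronic energy above the separated molecules at M06-2X/def2-TZVP//B3LYP-D3(BJ)/def2-SVP in the gas phase. For the height, the blind forecast of 42.0 kcal/mol for the barrier in electronic energy above the separated molecules at M06-2X/def2-TZVP//B3LYP-D3(BJ)/def2-SVP in the gas phase lies 10.2 kcal/mol under the calculated value.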